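`C/[N:7]=[C:5](N)\[C:2](C)=[CH:9]\N`

The bonds change in a ring of four atoms: N7, C5, C2 and C9. In the open chain `C/[N:7]=[C:5](N)\[C:2](C)=[CH:9]\N` the imine nitrogen N7 is doubly bonded to C5, C5 is singly bonded to C2, and C2 is doubly bonded to C9, which bears an amino group.

What has to happen to reach `C[N:7]1[C:5](N)=[C:2](C)[CH:9]1N`? One new bond, C9-N7, forms. C2-C9 drops to a single bond, C5-C2 rises to a double bond, and C5-N7 drops to a single bond. No bond breaks outright.

How high is the barrier to this closure? On the convention: what follows is free energy (low modes after Grimme, 1 M) at ωB97M-V/def2-TZVP on geometries from B3LYP-D3(BJ)/def2-SVP in the gas phase wherever nothing else is named, with each barrier counted from the minimum at the reactant end of the path. The saddle point of the ring closure stands at a barrier in free energy (low modes after Grimme, 1 M) above the minimum at the reactant end of the path at ωB97M-V/def2-TZVP//B3LYP-D3(BJ)/def2-SVP in the gas phase that comes to 42.1 kcal/mol.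

What does such a barrier mean in time? Two quantities translate it. The rate constant is what transition state theory gives for a free-energy barrier at one stated temperature, for the gas phase. It tells what share of the molecules present pass over the barrier per unit of time. The half-life is the time after which half of the starting molecules are left at that rate constant.

How large is the rate constant? Transition state theory leads to an Eyring rate constant of 2.4 x 10^-11 s-1 at 393 K (120 °C), from the free energy (low modes after Grimme, 1 M) barrier carried to that temperature.

How long is the wait? That rate constant yields a half-life of 921.8 y at 393 K (120 °C), from the free energy (low modes after Grimme, 1 M) barrier carried to that temperature. Such a time is counted in centuries, longer than many working lives in a row.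

How firmly do these figures stand? None of these times is sharper than the barrier behind it, and a barrier at this level may be off by 3 to 5 kcal/mol, which at room temperature is a factor of about 160 to 4,600 in rate.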